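In `C(N/C(N)=N/C(=O)c1c(N)nc([c:9]([Cl:1])n1)N)c1ccc(Cl)c(Cl)c1.C[NH:8]C>>Clc1c(ccc(CN/C(=N/C(c2n[c:9](c(nc2N)N)[NH+:8](C)C)=O)N)c1)Cl.[Cl-:1]`, C9 bears Cl1, and its ring neighbours are a ring nitrogen and a carbon with an amino group. The same ring carries a second amino group and a carbonyl group whose chain ends in a dichlorinated benzene ring. N8 of the dimethylamine bears two methyl groups and one hydrogen. C9-N8 forms and C9-Cl1 breaks. In the product, N8 bears both methyl groups and its hydrogen with a positive formal charge, and Cl1 stands alone as chloride. The change drawn is an attack by a neutral amine at a heteroaryl carbon that bears chlorine. How high is the barrier of this step? In what kind of energy is that height given, and from which zero is it counted?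

Throughout, barriers start from the separated molecules, in gas-phase electronic energy, except where stated. The origin of the structures and energies is a neural network potential named OrbMol v2. On this convention the step has a 31.2 kcal/mol barrier above the separate molecules, in electronic energy. The path was traced from one initial conformer.

The next question concerns the kind of energy. In the treatment of low modes after Grimme, the entropy of each vibration lies between that of a harmonic oscillator and that of a free rotor, and the softer the vibration, the closer it comes to the rotor, while zero-point energy and enthalpy stay harmonic. With this treatment, the step has a 46.2 kcal/mol barrier above the separate molecules, in free energy (1 atm, 298 K, Grimme's treatment of low modes). Put as a shift, the barrier measured from the isolated molecules grows by 15.0 kcal/mol once free energy replaces electronic energy.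

From where is the barrier counted? Two zeros are in use: the substrate and the dimethylamine as separated molecules, and the pair that they form. The same saddle point also carries a 36.8 kcal/mol barrier above the partners' complex, in electronic energy. The electronic barrier is 5.6 kcal/mol higher from the complex of the two partners than from the isolated molecules. In free energy, this step has a 39.6 kcal/mol barrier above the two partners' complex, in free energy.

This step has a -18.1 kcal/mol reaction energy between the two end minima, the products lying together as an ion pair (a count that starts at the reactant complex), in electronic energy. The potential approximates ωB97M-V/def2-TZVPD. A shift fitted to DFT on like steps lowered the energy of the saddle point by three tenths of a kcal/mol.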